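The bonds to make and break are read off `C[N:2]=[C:1]=Nc1ccccc1F.C[C:6](=[O:3])[OH:8]>>C[NH:2]/[C:1](=N/c1ccccc1F)[O:3][C:6](C)=[O:8]`: N2-H8 and C1-O3 form, and O8-H8 breaks. As drawn, from left to right, this step is an addition of a carboxylic acid to a carbodiimide over a ring of six, giving the O-acylisourea.

Which molecule brings which atoms? One molecule is the carbodiimide. Its central carbon, C1, stands between two nitrogens and has a double bond to each. One of these nitrogens, N2, carries a methyl group. The other nitrogen carries a phenyl ring, and that ring has a fluorine on the carbon next to the one bonded to nitrogen. The other molecule is acetic acid. Its carbon C6 bears a methyl group, the doubly bonded oxygen O3 and the hydroxyl oxygen O8, and O8 carries H8.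

Which oxygen of the acid does which job? O3, the oxygen drawn double to C6, is the one that bonds to C1. O8, the hydroxyl oxygen, is the one that loses H8, and N2 is the nitrogen that takes it up.

What becomes of the multiple bonds at these atoms? N2-C1 drops to a single bond. O3-C6 drops to a single bond as well. C6-O8 rises to a double bond.

What do the reacting atoms bear in the product? C1 now bears O3 and N2 by single bonds. N2 bears the former H8 beside its methyl group. O3 links C1 to C6, and O8 is now the carbonyl oxygen on C6.

In the steps of this class two molecules meet at the saddle point; either barrier is a height above the separated molecules; energies, harmonic frequencies and geometries are from B3LYP-D3(BJ)/def2-SVP, each gas ideal, 1 atm, 298.15 K. From electronic to Gibbs free energy a barrier adds three changes: zero-point energy, thermal enthalpy, and entropy times minus the temperature. This step's barrier goes from 3.7 kcal/mol in electronic energy to 14.4 kcal/mol in free energy: by +10.7 kcal/mol. Taken alone the entropy term amounts to +12.4 kcal/mol; joining two freely moving molecules into one unit at the saddle point trades translation and rotation for vibration. +10.4 kcal/mol is the median correction over 53 of the class's steps, and +9.5 kcal/mol to +11.4 kcal/mol holds four in five of them; the step told here lies inside that range. A margin of 1.0 kcal/mol around the electronic barrier plus 10.4 kcal/mol took in at least four in five of these steps: keep it for a further step. Here: 3.7 kcal/mol plus 10.4 kcal/mol makes 14.1 kcal/mol, against 14.4 kcal/mol computed: 0.3 kcal/mol apart, inside the margin. This step's electronic barrier is better taken from ωB97M-V/def2-TZVP, which on the same geometries gives 10.2 kcal/mol.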